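`CC(=O)c1ccc([C@H:2]2[CH:1]=[CH:5][CH2:6][N:8]=[N:7]2)cc1`

Two bonds have to break: C2-N7 and C6-N8. No bond forms between atoms that were unbonded; every other change is one of order. C2-C1 rises to a double bond, C5-C6 rises to a double bond, C1-C5 drops to a single bond and N8-N7 rises to a triple bond.

Drawn out, the reactant is `CC(=O)c1ccc([C@H:2]2[CH:1]=[CH:5][CH2:6][N:8]=[N:7]2)cc1`: a ring of six atoms, C2, C1, C5, C6, N8 and N7. C2 carries the aryl ring with its acetyl group, C6 is the methylene, and N7 and N8 are joined by the ring's nitrogen-nitrogen double bond. Both carbon-nitrogen bonds of the ring go, so N7 and N8 leave as one molecule, `N#N`. The four carbons remain as an open chain, the diene `[CH2:6]=[CH:5]/[CH:1]=[CH:2]\c1ccc(C(C)=O)cc1`, with the aryl ring still on C2. The step drawn here, read from left to right, is a retro-Diels-Alder loss of dinitrogen from a 3,6-dihydropyridazine to a diene.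

The saddle point and the minima on both sides were optimised at B3LYP-D3(BJ)/def2-SVP, and every other level in these notes is a single point on those geometries. What is open: how high is the barrier at that level, how much energy separates the two sides, and what number does each other level give for the same step? For each level I want three entries: barrier, reaction energy, shift against the geometry's own level.

The convention for these notes: what follows is electronic energy at B3LYP-D3(BJ)/def2-SVP in the gas phase wherever nothing else is named, with each barrier counted from the reactant at its lowest located minimum. The calculation puts the step at an 8.3 kcal/mol barrier in electronic energy above the reactant at its lowest located minimum at B3LYP-D3(BJ)/def2-SVP in the gas phase. For the whole step it has a reaction energy in electronic energy between the separate, relaxed molecules of the two sides at B3LYP-D3(BJ)/def2-SVP in the gas phase that comes to -35.1 kcal/mol.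

Start with a change of basis set alone. Single points there give a 7.0 kcal/mol barrier in electronic energy above the reactant at its lowest located minimum at B3LYP-D3(BJ)/def2-TZVP//B3LYP-D3(BJ)/def2-SVP in the gas phase. Going from B3LYP-D3(BJ)/def2-SVP to B3LYP-D3(BJ)/def2-TZVP//B3LYP-D3(BJ)/def2-SVP, in electronic energy in the gas phase, lowers the barrier, counted from the reactant at its lowest located minimum, by 1.3 kcal/mol. And the whole step? The computed result is a reaction energy in electronic energy between the separate, relaxed molecules of the two sides at B3LYP-D3(BJ)/def2-TZVP//B3LYP-D3(BJ)/def2-SVP in the gas phase that comes to -41.4 kcal/mol.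

Next stop: a level that keeps the basis set of the geometry's level and changes the functional. The entry for the saddle point is a 12.2 kcal/mol barrier in electronic energy above the reactant at its lowest located minimum at PBE0-D3(BJ)/def2-SVP//B3LYP-D3(BJ)/def2-SVP in the gas phase. Going from B3LYP-D3(BJ)/def2-SVP to PBE0-D3(BJ)/def2-SVP//B3LYP-D3(BJ)/def2-SVP, in electronic energy in the gas phase, raises the barrier, counted from the reactant at its lowest located minimum, by 3.9 kcal/mol. The two sides come out with a reaction energy in electronic energy between the separate, relaxed molecules of the two sides at PBE0-D3(BJ)/def2-SVP//B3LYP-D3(BJ)/def2-SVP in the gas phase that comes to -27.2 kcal/mol.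

Same functional, second basis set. Here the calculation finds an 11.2 kcal/mol barrier in electronic energy above the reactant at its lowest located minimum at PBE0-D3(BJ)/def2-TZVP//B3LYP-D3(BJ)/def2-SVP in the gas phase. Going from B3LYP-D3(BJ)/def2-SVP to PBE0-D3(BJ)/def2-TZVP//B3LYP-D3(BJ)/def2-SVP, in electronic energy in the gas phase, raises the barrier, counted from the reactant at its lowest located minimum, by 2.9 kcal/mol. For the whole step, the entry is a reaction energy in electronic energy between the separate, relaxed molecules of the two sides at PBE0-D3(BJ)/def2-TZVP//B3LYP-D3(BJ)/def2-SVP in the gas phase that comes to -31.8 kcal/mol.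

Two levels remain, and both use that second basis set with a functional of their own. Single points at the first of them yield an 11.5 kcal/mol barrier in electronic energy above the reactant at its lowest located minimum at M06-2X/def2-TZVP//B3LYP-D3(BJ)/def2-SVP in the gas phase. Going from B3LYP-D3(BJ)/def2-SVP to M06-2X/def2-TZVP//B3LYP-D3(BJ)/def2-SVP, in electronic energy in the gas phase, raises the barrier, counted from the reactant at its lowest located minimum, by 3.2 kcal/mol. The two sides then stand at a reaction energy in electronic energy between the separate, relaxed molecules of the two sides at M06-2X/def2-TZVP//B3LYP-D3(BJ)/def2-SVP in the gas phase that comes to -40.2 kcal/mol.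

Last entry, the other of the two. The saddle point and the reactant minimum give a 13.1 kcal/mol barrier in electronic energy above the reactant at its lowest located minimum at ωB97M-V/def2-TZVP//B3LYP-D3(BJ)/def2-SVP in the gas phase. For the whole step, the computed result is a reaction energy in electronic energy between the separate, relaxed molecules of the two sides at ωB97M-V/def2-TZVP//B3LYP-D3(BJ)/def2-SVP in the gas phase that comes to -38.6 kcal/mol. Going from B3LYP-D3(BJ)/def2-SVP to ωB97M-V/def2-TZVP//B3LYP-D3(BJ)/def2-SVP, in electronic energy in the gas phase, raises the barrier, counted from the reactant at its lowest located minimum, by 4.8 kcal/mol.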